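At the reactant end of the path there are two molecules, and no bond joins them. Take nothing on trust except what is drawn: `C[C:3](C)=[S+:6][O-:9].O=C/[CH:8]=[CH:7]/c1ccco1>>C[C:3]1(C)[S:6][O:9][C@H:8](C=O)[C@H:7]1c1ccco1`.

Read the left side with suspicion. C3 carries two methyl groups and a double bond to S6; S6 bears the formal positive charge and is bonded to O9, which bears the formal negative charge. In the second molecule C7 and C8 share a double bond; C7 carries the furan ring and C8 the aldehyde group.

Now the right side. C3 is bonded to C7 and O9 to C8, so a ring closes through C3, S6, O9, C8 and C7, five atoms in all. Two bonds form, C3-C7 and O9-C8. C3-S6 drops to a single bond, and C7-C8 drops to a single bond. The two methyl groups stay on C3, the furan ring on C7 and the aldehyde group on C8.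

As drawn, from left to right, this step is a 1,3-dipolar cycloaddition of a sulfine (a thiocarbonyl oxide) to an alkene.

The transition state in the calculation is exo, with the aldehyde carbonyl s-cis to the C7-C8 double bond, and its reacting atoms form a ring of five.

Energy and distance must come from the calculation. What follows is electronic energy at B3LYP-D3(BJ)/def2-SVP in the gas phase wherever nothing else is named, with each barrier counted from the complex of the two partners. Likewise, by bond order is meant the Wiberg bond order in the IAO basis.

Look at C3-C7 and O9-C8: how long are they, and what bond order does each carry? 26% into the stretch of the path in which the bonds change, the electronic energy at B3LYP-D3(BJ)/def2-SVP in the gas phase stands at 15.3 kcal/mol above the complex of the two partners; C3-C7 is 2.46 Å long (bond order 0.15), O9-C8 is 2.27 Å long (0.16).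

Where does the transition state lie? The transition state comes at 50% of the stretch of the path in which the bonds change.

And judged by the bonds themselves, where does it stand? Judged by how far the bond changes have come, the transition state is central.

How many stages does the path have? The path has a single stage.

How high is that transition state? The calculation gives a barrier of 20.4 kcal/mol in electronic energy above the complex of the two partners at B3LYP-D3(BJ)/def2-SVP in the gas phase. Beside it stands a barrier of 27.5 kcal/mol in electronic energy above the complex of the two partners at ωB97M-V/def2-TZVP//B3LYP-D3(BJ)/def2-SVP in the gas phase.

Past the transition state, the same two bonds deserve the same scrutiny: what are C3-C7 and O9-C8 now? 74% into the stretch of the path in which the bonds change, the electronic energy at B3LYP-D3(BJ)/def2-SVP in the gas phase stands at 11.9 kcal/mol above the complex of the two partners; C3-C7 is 1.92 Å long (bond order 0.71), O9-C8 is 1.80 Å long (0.69).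

At 74% of that stretch the path is not yet at its end: the energy there lies 30.3 kcal/mol above the minimum at the product end of the path. The calculation finds a reaction energy of -18.4 kcal/mol in electronic energy between the minima at the two ends of the path at B3LYP-D3(BJ)/def2-SVP in the gas phase.

Do C3-C7 and O9-C8 change together or one after the other? Along the path C3-C7 and O9-C8 change together.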